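Start with what sits on the atoms that react. The reaction as drawn is `COc1ccc(/[CH:7]=[N+:4](/C)[O-:6])cc1.C[C:9]#[CH:3]>>COc1ccc([C@@H:7]2[N:4](C)[O:6][CH:3]=[C:9]2C)cc1`. As drawn, from left to right, this step is a 1,3-dipolar cycloaddition of a nitrone to an alkyne.

On the nitrone, `COc1ccc(/[CH:7]=[N+:4](/C)[O-:6])cc1`, the carbon C7 carries one hydrogen and an aryl ring, and that ring has a methoxy group para to the point where C7 is attached. C7 is double-bonded to N4. N4 carries a methyl group and the formal positive charge, and O6, bonded to N4, carries the formal negative charge. So the three reacting atoms of this partner run carbon, nitrogen, oxygen, with the aryl ring on the carbon end and a bare, negatively charged oxygen on the other end.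

The alkyne, `C[C:9]#[CH:3]`, is propyne, and its two ends differ. C3 is the terminal carbon and carries one hydrogen. C9 carries the methyl group, the one substituent on the triple bond.

Now the bonds. Two new bonds form in the same step: C7-C9 joins the aryl-bearing carbon of the nitrone to the methyl-bearing carbon of the alkyne, and O6-C3 joins the nitrone oxygen to the terminal alkyne carbon. As drawn, no bond breaks and neither partner loses an atom. C7-N4 drops to a single bond. C9-C3 goes from a triple bond to a double bond. At the saddle point the reacting atoms form a ring of five atoms: C7, N4, O6, C3 and C9.

The product is `COc1ccc([C@@H:7]2[N:4](C)[O:6][CH:3]=[C:9]2C)cc1`. Walk round its ring from C7 through N4, O6, C3 and C9 and back to C7, and you count five ring atoms. C7 is now a stereocentre that holds its hydrogen and the aryl ring. N4 keeps its methyl group, and the formal charges on N4 and O6 are gone. C3 keeps its hydrogen, C9 keeps its methyl group, and the double bond between those two carbons stays in the ring, with C9 next to the aryl-bearing C7.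

How far have C7-C9 and O6-C3 come at the saddle point, and where does that put this step among others of its class?

At B3LYP-D3(BJ)/def2-SVP in the gas phase: electronic energies, counted from the complex of the two partners; a bond's progress is the share made of its change in Wiberg bond order between the path's two ends. 20.2 kcal/mol is the barrier, -35.5 kcal/mol the reaction energy. The saddle point in numbers: C7-C9 2.22 Å (bond order 0.33) and O6-C3 2.03 Å (bond order 0.37). 34%: so far, on the mean, the two forming bonds have come at the saddle point; over 223 steps of the class, computed alike, the median is 31%, and the middle eight tenths run from 28% to 33%: this step lies at the upper edge of that span, within a point of its end. Cut in two at their median reaction energy, -43.3 kcal/mol, these steps part so: the more downhill half has its saddle points at a median of 29%, the other half at 32%: in this class the bonds have come less far at the saddle points of the more downhill steps; this step is of the less downhill half. Its class beside two others computed alike, in the order of their median reaction energies; each gives that median and the median of how far the bonds have come at the saddle points: this step's class, 223 steps: -43.3 kcal/mol, 31%; a hetero-Diels-Alder reaction of a diene with a heterodienophile, 614 steps: -15.4 kcal/mol, 43%; a [2+2] cycloreversion of a beta-lactam to an alkene and an isocyanate, 34 steps: +13.8 kcal/mol, 66%. Within 3 points of the median of this step's class: there lie eight of ten or more of its steps, and so much a next step of the class has to allow for; less far the more downhill that next step is.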